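On seeing the two structures, the forecaster thought of a thermal closure of a four-membered ring from two double bonds. It reasoned that such a closure would be electronically disfavoured for simple partners. The forecaster concluded that the saddle point should lean on polarity, and that the two new bonds would form out of step.

What can be read off the drawings is this. The reaction is `[H]/[N:5]=[C:1](\C)N.N/[CH:4]=[CH:3]\O>>C[C@@:1]1(N)[NH:5][C@@H:3](O)[C@H:4]1N`. To name the molecules, partner A is `N/[CH:4]=[CH:3]\O`, which bears C3 and C4, and partner B is `[H]/[N:5]=[C:1](\C)N`, which bears C1 and N5. C1 carries a methyl group and an amino group and is doubly bonded to N5. C3 carries the hydroxyl group, C4 an amino group, and these two carbons share a double bond. In the product C1-C4 forms and N5-C3 forms, so a ring of four atoms closes. The double bonds C3-C4 and C1-N5 each drop to a single bond.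

Which new bond would be the shorter one at the saddle point? The forecaster reasoned that C1 should be the electrophilic centre because it carries two nitrogens. It thought that the hydroxyl group on C3 would push electron density onto C4. The forecaster pictured C4 attacking C1, with negative charge expected on N5 and positive charge expected at C3 next to the hydroxyl group. The forecaster therefore expected C1-C4 to be the shorter contact, and it expected N5-C3 to be the longer one.

How high would the climb be, and where would the saddle point lie? The forecaster argued that the barrier should be raised by the small ring, by the conjugation that both partners would give up, and by the absence of a solvent that could steady separated charges. The forecaster judged that the transition state should be central, since it expected one bond largely made, the other beginning, and all four ring atoms pyramidalizing.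

Now the calculated geometry, where the reacting atoms form a ring of four atoms. The optimised saddle point has C1-C4 at 2.28 Å at the transition state. The forecast of 2.05 Å for C1-C4 was 0.23 Å too short. The product end of the path shows C1-C4 at 1.58 Å at the product end of the path.

The other contact comes next. In the same structure one finds N5-C3 at 1.92 Å at the transition state. For this distance, the forecast of 2.35 Å for N5-C3 was 0.43 Å too long. At the far end stands N5-C3 at 1.46 Å at the product end of the path.

How far have the bonds come? A word on terms: by bond order is meant the Wiberg bond order in the IAO basis, by charge the IAO charge. On that scale C1-C4 has covered 27% of the way to its product bond order at the transition state, and N5-C3 has covered 44% of the way to its product bond order. On average the two forming bonds stand at 36% of their change in bond order. The other two bonds of the ring appear as C3-C4 with a bond order of 1.11 and C1-N5 with a bond order of 1.27. As to the course of the path, the path runs in one stage. On the place of the saddle point along it, the blind forecast that the transition state would be central does not hold: the saddle point is early.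

Where does the charge go? Within partner A, the calculation has C4 with a charge of -0.17 e at the reactant end of the path and C4 with a charge of -0.40 e at the transition state. Between the molecules, partner B has given up 0.12 e of charge at the transition state. The forecast polarity, with C4 attacking C1, does not hold: electron density flows from partner B to partner A instead.

What remains is the energy. The convention is that barriers are counted from the complex of the two partners; unless something else is named they are given in electronic energy, in the gas phase, at B3LYP-D3(BJ)/def2-SVP. Between the two ends lies a 0.3 kcal/mol reaction energy in electronic energy between the minima at the two ends of the path at B3LYP-D3(BJ)/def2-SVP in the gas phase. Single points on the same structures give a barrier in electronic energy above the complex of the two partners at M06-2X/def2-TZVP//B3LYP-D3(BJ)/def2-SVP in the gas phase that comes to 61.6 kcal/mol. A second functional yields a barrier in electronic energy above the complex of the two partners at ωB97M-V/def2-TZVP//B3LYP-D3(BJ)/def2-SVP in the gas phase that comes to 60.1 kcal/mol. The geometry's own level delivers a barrier in electronic energy above the complex of the two partners at B3LYP-D3(BJ)/def2-SVP in the gas phase that comes to 56.9 kcal/mol. The blind forecast of 36.0 kcal/mol for the barrier in electronic energy above the complex of the two partners at B3LYP-D3(BJ)/def2-SVP in the gas phase was 20.9 kcal/mol too low.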